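When somebody hands me a barrier, I ask which barrier it is. The drawing comes first: `Clc1ccc([C:6]#[CH:5])cc1.C[S:3][OH:7]>>C[S@:3](/[CH:5]=[CH:6]/c1ccc(Cl)cc1)=[O:7]`

On the left stands a terminal alkyne: C6 carries a chlorophenyl ring, and C5 carries only its own hydrogen. In the other molecule, S3 carries a methyl group and O7, and O7 carries H7. On the right, S3 is bonded to C5 and still holds its methyl group and O7, while the former H7 is bonded to C6, the carbon with the ring. Two bonds form, C6-H7 and C5-S3, and one breaks, O7-H7. C6-C5 is drawn triple on the left and double on the right, and S3-O7 goes from single to double. As drawn, from left to right, this step is a syn addition of a sulfenic acid to an alkyne over five centres, giving the vinyl sulfoxide.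

How high is the saddle point above the two starting molecules? And how far apart do the different ways of quoting that height stand?

To fix the terms, unless something else is named, barriers are counted from the separated molecules and given in electronic energy, in the gas phase, at ωB97M-V/def2-TZVP//B3LYP-D3(BJ)/def2-SVP. On that footing, the calculation places the saddle point at a 14.7 kcal/mol barrier in electronic energy above the separated molecules at ωB97M-V/def2-TZVP//B3LYP-D3(BJ)/def2-SVP in the gas phase.

What happens once the vibrations enter the count? The zero-point correction brings us to a 13.4 kcal/mol barrier in electronic energy with zero-point energy above the separated molecules at ωB97M-V/def2-TZVP//B3LYP-D3(BJ)/def2-SVP in the gas phase. As a cross-check, at B3LYP-D3(BJ)/def2-SVP in the gas phase, electronic energy with zero-point energy in place of electronic energy lowers the barrier, counted from the separated molecules, by 1.3 kcal/mol.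

Now the enthalpy. Next comes a 12.9 kcal/mol barrier in enthalpy above the separated molecules at ωB97M-V/def2-TZVP//B3LYP-D3(BJ)/def2-SVP in the gas phase. Again as a cross-check, at B3LYP-D3(BJ)/def2-SVP in the gas phase, enthalpy in place of electronic energy lowers the barrier, counted from the separated molecules, by 1.8 kcal/mol.

The free energy of activation is the gap in free energy between the transition state and the starting molecules, and it is the quantity that goes into a rate constant. For this step the calculation arrives at a 24.7 kcal/mol barrier in free energy (harmonic, 1 atm) above the separated molecules at ωB97M-V/def2-TZVP//B3LYP-D3(BJ)/def2-SVP in the gas phase. The matching check is plain enough: at B3LYP-D3(BJ)/def2-SVP in the gas phase, free energy (harmonic, 1 atm) in place of electronic energy raises the barrier, counted from the separated molecules, by 10.0 kcal/mol.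

What if the low vibrational modes get their own treatment? That version comes to a 25.9 kcal/mol barrier in free energy (low modes after Grimme, 1 atm) above the separated molecules at ωB97M-V/def2-TZVP//B3LYP-D3(BJ)/def2-SVP in the gas phase.

And what if the standard state is a concentration in place of a pressure? The harmonic treatment then stands at a 22.8 kcal/mol barrier in free energy (harmonic, 1 M) above the separated molecules at ωB97M-V/def2-TZVP//B3LYP-D3(BJ)/def2-SVP in the gas phase. The low-mode treatment stands at a 24.0 kcal/mol barrier in free energy (low modes after Grimme, 1 M) above the separated molecules at ωB97M-V/def2-TZVP//B3LYP-D3(BJ)/def2-SVP in the gas phase.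

That leaves where the step leads. The step has a reaction energy that comes to -25.0 kcal/mol in electronic energy between the minima at the two ends of the path at ωB97M-V/def2-TZVP//B3LYP-D3(BJ)/def2-SVP in the gas phase. It also has a reaction energy that comes to -16.6 kcal/mol in electronic energy between the minima at the two ends of the path at B3LYP-D3(BJ)/def2-SVP in the gas phase.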